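Student: How high is the barrier for this fragmentation, and what does its transition state look like compared with what one would say from the drawings alone?

Let us begin with what the forecaster could see. It had the drawn reactant `C[O:3][CH2:9][CH:1](O)[N:7]=O`, the two drawn products `O[CH:1]=[CH2:9]` and `C[O:3][N:7]=O`, and the list of bonds that change. It had no energy, no geometry and no bond order from any calculation. Reading the drawings is free to anyone. O3 carries a methyl group and is bonded to the methylene carbon C9. C9 is bonded to C1, and C1 bears a hydroxyl group and the nitroso nitrogen N7. On the way to the products O3-N7 forms, C1-N7 breaks and C9-O3 breaks, while C1-C9 rises to a double bond. The reacting atoms O3, C9, C1 and N7 close a ring of four atoms at the transition state.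

From there the forecaster reasoned toward a barrier. It argued that an exchange of two single bonds across four centres should have no easy route. The forecaster thought that some features would soften this: N7 could accept a lone pair of O3, and the hydroxyl group on C1 should support the growing double bond as the nitrogen departs. It also judged that the weak bond to the nitroso group would be cheap to give up. Weighing these things, the forecaster settled on its expected value for the climb.

For the geometry, the forecaster reasoned that both breaking bonds should be stretched at the saddle point, since the oxygen would have to reach the nitrogen across the ring. It expected C1-N7 to be the longer of the two, because it thought this bond the weaker one. With bond breaking and bond making about equally advanced in its view, the forecaster expected a central transition state.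

Now to the computed geometry. The bond to nitrogen starts with C1-N7 measuring 1.49 Å at the reactant end of the path, and the optimised saddle point has C1-N7 measuring 2.14 Å at the transition state. On this length, the forecast of 2.05 Å for C1-N7 is 0.09 Å shorter than the calculated value and counts as a hit. The ether bond comes next: the calculation finds C9-O3 measuring 1.40 Å at the reactant end of the path and C9-O3 measuring 2.02 Å at the transition state. The forecast of 1.92 Å for C9-O3 is 0.10 Å shorter than the calculated value and counts as a hit. The new bond shows O3-N7 measuring 1.98 Å, on its way to O3-N7 measuring 1.38 Å at the product end of the path. The structure is a true saddle point with a single imaginary frequency of 453i cm-1.

How far have the bonds come? A word on the definitions: the bond orders are of Wiberg's kind, in the IAO basis and the charges are IAO charges, at B3LYP-D3(BJ)/def2-SVP. Among the breaking bonds, C1-N7 stands at 67% of its change in bond order at the transition state, and C9-O3 stands at 67% of its change in bond order. For the forming bond, O3-N7 stands at 41% of its change in bond order. Bond breaking is thus further along than bond making, whereas the forecaster had expected the two to be about equally advanced. Over the set, the three forming and breaking bonds have made 58% of their change in bond order on average. As to where the saddle point lies on the path, the blind forecast that the transition state would be central holds: the transition state is central.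

That leaves the energy, and its convention has to be named: the level is ωB97M-V/def2-TZVP//B3LYP-D3(BJ)/def2-SVP in the gas phase and the energies are given in electronic energy, unless something else is named; a barrier is counted from the minimum at the reactant end of the path. The products end the path with a reaction energy in electronic energy between the minima at the two ends of the path at ωB97M-V/def2-TZVP//B3LYP-D3(BJ)/def2-SVP in the gas phase that comes to 15.3 kcal/mol. The climb to the four-membered saddle point comes out as a 65.6 kcal/mol barrier in electronic energy above the minimum at the reactant end of the path at ωB97M-V/def2-TZVP//B3LYP-D3(BJ)/def2-SVP in the gas phase. Set against that number, the blind forecast of 41.0 kcal/mol for the barrier in electronic energy above the minimum at the reactant end of the path at ωB97M-V/def2-TZVP//B3LYP-D3(BJ)/def2-SVP in the gas phase lies 24.6 kcal/mol under the calculated value.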